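Start with what hangs on the reacting carbons. In `C/[N+:6]([CH2-:9])=[CH:7]/C#N` the positively charged N6 carries a methyl group and sits between two carbons: C9, a bare methylene end drawn with the negative charge, and C7, which bears one hydrogen and one cyano group. In `N#C[C:8](C#N)=[CH2:4]` the double bond C8-C4 joins a plain methylene, C4, to a carbon, C8, that holds two cyano groups. The product is `C[N:6]1[CH2:9][CH2:4][C:8](C#N)(C#N)[C@H:7]1C#N`, a five-membered ring made of one nitrogen and four carbons.

Reading the labels across, C7-C8 forms and C9-C4 forms. The two cyano-bearing carbons end up as neighbours, and the two methylene ends are joined to each other. C8-C4 and N6-C7 each drop to a single bond. N6 is neutral in the ring, and C7 is now a stereocentre carrying hydrogen, a cyano group, N6 and C8.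

That much is bookkeeping. The open question for anyone planning to use this step is how high the saddle point lies. A second question comes with it: how far does the quoted figure depend on the settings chosen for the calculation? A barrier needs its conventions named, and here energies are given in electronic energy at ωB97M-V/def2-TZVP//B3LYP-D3(BJ)/def2-SVP in the gas phase, unless something else is named, and a barrier is counted from the separated molecules.

With that convention the saddle point has a -5.7 kcal/mol barrier in electronic energy above the separated molecules at ωB97M-V/def2-TZVP//B3LYP-D3(BJ)/def2-SVP in the gas phase. The sign belongs to the number as quoted, with the two free molecules as the zero.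

What do other methods make of the very same structures? Nothing is reoptimised, and on the geometries optimised at B3LYP-D3(BJ)/def2-SVP, the saddle point's and those of the minima on both sides, the barrier in electronic energy above the separated molecules in the gas phase comes to -10.5 kcal/mol at B3LYP-D3(BJ)/def2-SVP, -7.8 kcal/mol at M06-2X/6-311+G(d,p), -5.2 kcal/mol at ωB97X-D/def2-TZVP and -5.7 kcal/mol at ωB97M-V/def2-TZVP. Set against the method that produced the geometries, going from B3LYP-D3(BJ)/def2-SVP to M06-2X/6-311+G(d,p)//B3LYP-D3(BJ)/def2-SVP, in electronic energy in the gas phase, raises the barrier, counted from the separated molecules, by 2.7 kcal/mol. In the same comparison, going from B3LYP-D3(BJ)/def2-SVP to ωB97X-D/def2-TZVP//B3LYP-D3(BJ)/def2-SVP, in electronic energy in the gas phase, raises the barrier, counted from the separated molecules, by 5.3 kcal/mol.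

What does a surrounding medium do to the figure? For the polar case, going from the gas phase to a conductor-like polarizable continuum model of acetonitrile at B3LYP-D3(BJ)/def2-SVP, in electronic energy, moves the barrier, counted from the separated molecules, by 0.2 kcal/mol, which counts as about the same. With the other treatment of that solvent, going from the gas phase to the SMD (solvation model based on density) continuum model of acetonitrile at B3LYP-D3(BJ)/def2-SVP, in electronic energy, moves the barrier, counted from the separated molecules, by 0.6 kcal/mol, which counts as about the same. Turning to the hydrocarbon solvent, going from the gas phase to a conductor-like polarizable continuum model of toluene at B3LYP-D3(BJ)/def2-SVP, in electronic energy, moves the barrier, counted from the separated molecules, by 0.0 kcal/mol, which counts as about the same. Finally, going from the gas phase to the SMD (solvation model based on density) continuum model of toluene at B3LYP-D3(BJ)/def2-SVP, in electronic energy, moves the barrier, counted from the separated molecules, by 0.5 kcal/mol, which counts as about the same.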